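Both paths begin from one molecule, `C[C@@H:8]1[C:3](=O)[CH:2]=[C:9]1c1ccoc1`, a ketone built on a four-membered carbon ring that also holds a methyl group and a furan ring. In the labels of that drawing, C3 is the carbonyl carbon, C2 carries one hydrogen and is double-bonded to C9, C9 bears the furan ring, and C8 bears the methyl group and is joined to both C9 and C3. The ring opens at one place: C3-C8 breaks. C2-C9 drops to a single bond, C3-C2 rises to a double bond, and C9-C8 rises to a double bond. C3 ends up as the central carbon of a ketene unit, and that unit hangs on C9 through C2.

The Z-alkene path is drawn as `C[C@@H:8]1[C:3](=O)[CH:2]=[C:9]1c1ccoc1>>C/[CH:8]=[C:9](\c1ccoc1)[CH:2]=[C:3]=O`, the E-alkene path as `C[C@@H:8]1[C:3](=O)[CH:2]=[C:9]1c1ccoc1>>C/[CH:8]=[C:9](/c1ccoc1)[CH:2]=[C:3]=O`. Every bond named so far changes on both paths. The fork lies in the arrangement around the new C9-C8 double bond. The Z-alkene, `C/[CH:8]=[C:9](/[CH:2]=[C:3]=O)c1ccoc1`, has the methyl group on C8 and the furan ring on C9 on the same side of that bond. The E-alkene, `C/C=C(\C=C=O)c1ccoc1`, has them on opposite sides, with the ketene unit on the side of the methyl group.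

Three questions are open. How far has the breaking bond come at each transition state? How high does each transition state stand above the shared reactant? And do the two open chains differ in energy?

Take the Z-alkene path. The bond to watch on it is the one that breaks, and bond orders are Wiberg bond orders in the IAO basis, at B3LYP-D3(BJ)/def2-SVP. Along this path, C3-C8 has covered 56% of the way to its product bond order at the Z-alkene transition state. Along the E-alkene path, C3-C8 has covered 58% of the way to its product bond order at the E-alkene transition state.

Now the energies of the two saddle points, each set against the one reactant. Barriers are counted from the reactant at its lowest located minimum; unless something else is named they are given in electronic energy, in the gas phase, at ωB97M-V/def2-TZVP//B3LYP-D3(BJ)/def2-SVP. For this pair of transition states, going from the Z-alkene path to the E-alkene path raises the barrier in electronic energy above the reactant at its lowest located minimum at ωB97M-V/def2-TZVP//B3LYP-D3(BJ)/def2-SVP in the gas phase by 3.8 kcal/mol, from 28.4 kcal/mol to 32.2 kcal/mol. For the fork at C9-C8, the Z-alkene path is favoured over the E-alkene path, of the paths computed.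

How do the two transition states compare in the progress of the ring opening? The share of its change in bond order that C3-C8 has made at the Z-alkene transition state, 56%, and that at the E-alkene transition state, 58%, are about the same. And where does each stand along its own path? The transition state is central in both paths.

The products come next, each open chain set against the shared ring. The reaction energy in electronic energy between the reactant and the product, each at its lowest located minimum at ωB97M-V/def2-TZVP//B3LYP-D3(BJ)/def2-SVP in the gas phase on the Z-alkene path, 2.8 kcal/mol, and that on the E-alkene path, 2.5 kcal/mol, are about the same.

How far does the gap between the barriers hang on the method? The barrier in electronic energy above the reactant at its lowest located minimum at B3LYP-D3(BJ)/def2-SVP in the gas phase on the E-alkene path, 29.3 kcal/mol, is higher than that on the Z-alkene path, 25.5 kcal/mol.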